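`O=[S@@:7]1[O:8][CH2:6][CH:9]=[CH:4][C@@H:2]1c1ccoc1`

Two bonds have to be broken in this step, C2-S7 and C6-O8, as the reaction shows: `O=[S@@:7]1[O:8][CH2:6][CH:9]=[CH:4][C@@H:2]1c1ccoc1>>O=[S:7]=[O:8].c1cc(/[CH:2]=[CH:4]\[CH:9]=[CH2:6])co1`. The step drawn here, read from left to right, is a retro-hetero-Diels-Alder loss of sulfur dioxide from a sultine to a diene. Read from the left, the reactant is a ring of six atoms, S7, O8, C6, C9, C4 and C2, closed by the bond from C2 back to S7. S7 also carries an exocyclic oxygen, C2 carries a hydrogen and a furan ring, and C6 is a methylene carbon bound to O8. Inside the ring, a double bond joins C4 and C9. The sulfur atom S7 thus has three oxygen or carbon neighbours in the reactant: C2, O8 and the exocyclic oxygen. On the right it has two, both oxygens, in sulfur dioxide. The four carbons C2, C4, C9 and C6 remain as a chain that bears the furan ring on C2. The bond from C6 to O8 is lost and so is the bond from C2 to S7, so the chain ends in a methylene group at C6. No new bond joins atoms that were apart in the reactant. The other changes lie in bonds that stay: C4-C9 drops to a single bond, C2-C4 rises to a double bond, C9-C6 rises to a double bond, and O8-S7 rises to a double bond.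

Following this along the path needs a common reference. Barriers are counted from the minimum at the reactant end of the path; unless something else is named they are given in electronic energy, in the gas phase, at B3LYP-D3(BJ)/def2-SVP. The transition state computed for this step is the exo one; the endo one lies lower in energy. Throughout, charges are IAO charges and bond orders are Wiberg bond orders in the IAO basis. The path runs in one stage. The bonds to watch on the way are C2-S7 and C6-O8. At 26% of the stretch of the path in which the bonds change the electronic energy at B3LYP-D3(BJ)/def2-SVP in the gas phase is 6.2 kcal/mol above the minimum at the reactant end of the path, with C2-S7 at 2.42 Å (bond order 0.46), C6-O8 at 1.48 Å (0.88).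

Where does the transition state lie? The transition state lies at 53% of the stretch of the path in which the bonds change. How high does it stand? The calculation gives a barrier in electronic energy above the minimum at the reactant end of the path at B3LYP-D3(BJ)/def2-SVP in the gas phase that comes to 15.2 kcal/mol. Beside it stands a barrier in electronic energy above the minimum at the reactant end of the path at ωB97M-V/def2-TZVP//B3LYP-D3(BJ)/def2-SVP in the gas phase that comes to 24.1 kcal/mol. What do C2-S7 and C6-O8 look like at this saddle point? At 53% of the stretch of the path in which the bonds change the electronic energy at B3LYP-D3(BJ)/def2-SVP in the gas phase is 15.2 kcal/mol above the minimum at the reactant end of the path, with C2-S7 at 2.58 Å (bond order 0.27), C6-O8 at 1.87 Å (0.48). How far have the bond changes come there? Judged by how far the bond changes have come at the transition state, 57% on average (under 40% early, over 60% late), the transition state is central; the per cent of the stretch says where it lies on the way, which is another measure.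

Beyond the saddle point, the atoms to read are once more C2 with S7 and C6 with O8. At 74% of the stretch of the path in which the bonds change the electronic energy at B3LYP-D3(BJ)/def2-SVP in the gas phase is 11.0 kcal/mol above the minimum at the reactant end of the path, with C2-S7 at 2.71 Å (bond order 0.14), C6-O8 at 2.20 Å (0.17). The point at 74% of that stretch is not the path's end: its energy stands 9.1 kcal/mol above the minimum at the product end of the path. The step as drawn carries a 1.9 kcal/mol reaction energy in electronic energy between the minima at the two ends of the path at B3LYP-D3(BJ)/def2-SVP in the gas phase. A basis as small as def2-SVP describes oxidised sulfur poorly. B3LYP-D3(BJ)/def2-SVP puts this step's reaction energy too high: on the same geometries ωB97M-V/def2-TZVP gives -0.5 kcal/mol. In electronic energy the step then lies too near zero to be called uphill or downhill.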